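`C[c:9]1[n:7][n:8][n:2](-c2ccccc2-c2ccco2)[n:1]1`

A: Start with the ring as drawn. It has five atoms: C9, N7, N8, N2 and N1. A methyl group sits on C9, and N2 carries the aryl group, a phenyl ring with a furan ring on the neighbouring ortho carbon.

B: So both substituents stand on reacting atoms. What happens to them?

A: They stay where they are. The step runs `C[c:9]1[n:7][n:8][n:2](-c2ccccc2-c2ccco2)[n:1]1>>C[C:9]#[N+:1][N-:2]c1ccccc1-c1ccco1.[N:7]#[N:8]`.

B: Name it.

A: As drawn, from left to right, this step is a loss of dinitrogen from a 2-substituted tetrazole to a nitrile imine.

B: Then read the bonds off for me.

A: C9-N7 breaks, and N2-N8 breaks. That frees N7 and N8 as a molecule of their own, drawn with a triple bond. The link between C9 and N1 survives and is drawn as a triple bond on the product side. N1 carries a formal plus charge there, and N2, still joined to N1, carries a formal minus charge.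

B: Two bonds of the ring break in this step. How much energy does it take to reach the saddle point, what does the whole step cost, and how far do those numbers differ from level to level?

A: The saddle point and the minima on both sides were optimised at B3LYP-D3(BJ)/def2-SVP. Each other level is a single point on those geometries. Here the level is B3LYP-D3(BJ)/def2-SVP in the gas phase, energies are told in electronic energy and a barrier is measured from the reactant at its lowest located minimum, save where something else is named. The calculation gives a barrier that comes to 34.7 kcal/mol above the reactant at its lowest located minimum, in electronic energy at B3LYP-D3(BJ)/def2-SVP in the gas phase. For the step as a whole it gives a 17.0 kcal/mol reaction energy between the separate, relaxed molecules of the two sides, in electronic energy at B3LYP-D3(BJ)/def2-SVP in the gas phase.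

B: Take the other levels one at a time. What does ωB97X-D/def2-SVP say?

A: This single point yields a barrier that comes to 46.4 kcal/mol above the reactant at its lowest located minimum, in electronic energy at ωB97X-D/def2-SVP//B3LYP-D3(BJ)/def2-SVP in the gas phase, beside a 24.5 kcal/mol reaction energy between the separate, relaxed molecules of the two sides, in electronic energy at ωB97X-D/def2-SVP//B3LYP-D3(BJ)/def2-SVP in the gas phase. From B3LYP-D3(BJ)/def2-SVP to ωB97X-D/def2-SVP//B3LYP-D3(BJ)/def2-SVP the barrier, counted from the reactant at its lowest located minimum, rises by 11.7 kcal/mol; both barriers are in electronic energy in the gas phase.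

B: And M06-2X/6-31G(d), on those same structures?

A: Here the calculation arrives at a barrier that comes to 43.8 kcal/mol above the reactant at its lowest located minimum, in electronic energy at M06-2X/6-31G(d)//B3LYP-D3(BJ)/def2-SVP in the gas phase, beside a 21.3 kcal/mol reaction energy between the separate, relaxed molecules of the two sides, in electronic energy at M06-2X/6-31G(d)//B3LYP-D3(BJ)/def2-SVP in the gas phase. From B3LYP-D3(BJ)/def2-SVP to M06-2X/6-31G(d)//B3LYP-D3(BJ)/def2-SVP the barrier, counted from the reactant at its lowest located minimum, rises by 9.1 kcal/mol; both barriers are in electronic energy in the gas phase.

B: That leaves PBE0-D3(BJ)/def2-TZVP. What stands there?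

A: The single point there comes out at a barrier that comes to 41.3 kcal/mol above the reactant at its lowest located minimum, in electronic energy at PBE0-D3(BJ)/def2-TZVP//B3LYP-D3(BJ)/def2-SVP in the gas phase, beside a 22.7 kcal/mol reaction energy between the separate, relaxed molecules of the two sides, in electronic energy at PBE0-D3(BJ)/def2-TZVP//B3LYP-D3(BJ)/def2-SVP in the gas phase. From B3LYP-D3(BJ)/def2-SVP to PBE0-D3(BJ)/def2-TZVP//B3LYP-D3(BJ)/def2-SVP the barrier, counted from the reactant at its lowest located minimum, rises by 6.6 kcal/mol; both barriers are in electronic energy in the gas phase. Outside that comparison, for steps of this kind the more reliable ωB97M-V/def2-TZVP puts the reaction energy about 4 kcal/mol lower than PBE0-D3(BJ)/def2-TZVP does, which would make it about +19 kcal/mol for this step.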